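We start with what the two paths share: the ring, and every bond that changes. On the board we draw `N#C[C@@H]1C(=O)C=C1c1ccncc1`, and beside it `N#C[C@H]1C(=O)C=C1c1ccncc1`. Each is a four-membered ring holding a ketone carbon and one ring double bond, with a cyano group on the saturated carbon and a pyridine ring on the neighbouring alkene carbon. The two drawings differ only in the handedness at that saturated carbon. They are mirror images, and either enantiomer can take either path.

Now we put labels on the atoms and write out the step for the first drawing: `N#C[C@@H:7]1[C:5](=O)[CH:9]=[C:4]1c1ccncc1>>N#C/[CH:7]=[C:4](/c1ccncc1)[CH:9]=[C:5]=O`. For the second drawing we write `N#C[C@H:7]1[C:5](=O)[CH:9]=[C:4]1c1ccncc1>>N#C/[CH:7]=[C:4](\c1ccncc1)[CH:9]=[C:5]=O`. Around the ring we read C7, C5, C9, C4, and back to C7. C7 carries the cyano group, C5 the carbonyl oxygen, C9 a hydrogen, and C4 the pyridine ring.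

One convention, before we talk about these bonds: the charges are IAO charges and the bond orders are of Wiberg's kind, in the IAO basis, at B3LYP-D3(BJ)/def2-SVP.

One bond breaks, C5-C7, and the ring is gone with it. C9-C4 drops to a single bond. C4-C7 rises to a double bond. C5-C9 rises to a double bond too, and C5 ends up as the centre of a ketene, with its oxygen still attached. The drawn changes are the same on both paths.

Where, then, is the fork? We find it at the new double bond, C4-C7. The cyano group on C7 and the two groups on C4 can come out around that bond in two ways, and each path goes by the name of the alkene it makes. The E-alkene path leads to `N#C/C=C(\C=C=O)c1ccncc1`. The Z-alkene path leads to `N#C/C=C(/C=C=O)c1ccncc1`.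

Three questions go up on the board. How far has C5-C7 stretched at each saddle point? How high is each barrier? And where along its own path does each saddle point stand?

We follow the first path out to its saddle point, and the optimised structure there has a C5-C7 distance of 2.16 Å at the E-alkene transition state. We do the same along the second path, and the saddle point shows a C5-C7 distance of 2.12 Å at the Z-alkene transition state.

The second question needs energies. What follows is electronic energy at ωB97M-V/def2-TZVP on geometries from B3LYP-D3(BJ)/def2-SVP in the gas phase, with each barrier counted from the minimum at the reactant end of the path, wherever nothing else is named. Setting the two saddle points side by side, from the E-alkene path to the Z-alkene path the barrier in electronic energy above the minimum at the reactant end of the path at ωB97M-V/def2-TZVP//B3LYP-D3(BJ)/def2-SVP in the gas phase goes down by 2.6 kcal/mol, from 24.2 kcal/mol to 21.6 kcal/mol. With both heights written up, the Z-alkene path is favoured over the E-alkene path, of the paths computed.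

Where do the two saddle points stand apart? We take the breaking bond again, and C5-C7 at the E-alkene transition state, 2.16 Å, is longer than that bond at the Z-alkene transition state, 2.12 Å. Our third question concerns position along the path: the E-alkene transition state is late, and the Z-alkene transition state is central. Next we look at the two atoms of the breaking bond, and in the calculation the two paths are about the same in the charge on C5 and the charge on C7, all at the transition state.

We still have the far ends of the paths to write down, the two alkenes against their starting rings. Here the reaction energy in electronic energy between the minima at the two ends of the path at ωB97M-V/def2-TZVP//B3LYP-D3(BJ)/def2-SVP in the gas phase on the Z-alkene path, -2.8 kcal/mol, is higher than that on the E-alkene path, -4.3 kcal/mol.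

Another pair of heights belongs on the board, from the level that supplied the geometries. The calculation has a barrier of 21.3 kcal/mol in electronic energy above the minimum at the reactant end of the path at B3LYP-D3(BJ)/def2-SVP in the gas phase on the E-alkene path. Beside it we write a barrier of 17.9 kcal/mol in electronic energy above the minimum at the reactant end of the path at B3LYP-D3(BJ)/def2-SVP in the gas phase on the Z-alkene path.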